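Notes to self on the acyl shift in the amino allene amide. What the forecaster could see: the two drawn structures, the list of bonds that change, the method and the medium. What it could not see: any length, any energy, any bond order from the calculation itself.

The structures first. The reactant is `C=[C:3]=[C:8]([C:6](=O)NC)[NH2:9]`, the product `C=[C:3]([C:6](=O)NC)[C-:8]=[NH2+:9]`. C3 is the middle carbon of the allene. C8 is the allene end that bears both the amino nitrogen N9 and the amide carbonyl carbon C6. In the step C6-C8 breaks and C6-C3 forms, so the amide group moves over by one carbon. C3, C6 and C8 are the three atoms of the ring at the transition state. In the drawn product C8 has a formal negative charge and N9 a formal positive one.

Now the forecast. The forecaster pictured C6 sliding along the bond between C3 and C8, partly bonded to both carbons on the way. It reasoned that an acyl carbon migrates through such a bridged arrangement more readily than an alkyl carbon would, so the carbonyl should take something off the barrier. The forecaster argued that the product gives up the cumulated double bonds for a charge-separated, carbene-like C8 that only the nitrogen lone pair would make tolerable. The forecaster concluded that the climb should nevertheless be high. The forecaster inferred that a costly product should pull the transition state toward the product side. It expected the new bond from C6 to be close to made and the old bond from C6 to be clearly stretched.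

Then the calculation, geometry before energy. At the saddle point it gives C6-C3 at 1.86 Å and C6-C8 at 1.86 Å at the transition state. For reference, the old bond starts from a C6-C8 distance of 1.52 Å at the reactant end of the path, and the new one ends at a C6-C3 distance of 1.51 Å at the product end of the path. A note on terms: by bond order is meant the Wiberg bond order in the IAO basis, by charge the IAO charge, at B3LYP-D3(BJ)/def2-SVP. In those terms the calculation finds a C6-C3 bond order of 0.46 at the transition state and a C6-C8 bond order of 0.44. As an average, the two forming and breaking bonds have made 51% of their change in bond order on average. The two bonds that stay on C8 come out with a C8-N9 bond order of 1.34 and a C8-C3 bond order of 1.50. The calculation also gives a synchronicity of 0.92 at the transition state, and the path has a single stage. The stationary point has a single imaginary frequency of 619i cm-1.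

For the charges I only wrote down C8, the atom that ends up formally negative in the drawing. The calculation puts C8 with a charge of 0.04 e at the reactant end of the path and then C8 with a charge of -0.09 e at the transition state.

Energies next, with the convention said once: energies are given in electronic energy at ωB97M-V/def2-TZVP//B3LYP-D3(BJ)/def2-SVP in the gas phase, unless something else is named, and a barrier is counted from the minimum at the reactant end of the path. The calculation gives a barrier of 55.6 kcal/mol in electronic energy above the minimum at the reactant end of the path at ωB97M-V/def2-TZVP//B3LYP-D3(BJ)/def2-SVP in the gas phase. Across the methods, on this one geometry the barrier in electronic energy above the minimum at the reactant end of the path in the gas phase comes to 55.7 kcal/mol at B3LYP-D3(BJ)/def2-SVP, 56.0 kcal/mol at M06-2X/def2-TZVP and 55.6 kcal/mol at ωB97M-V/def2-TZVP. For the step as a whole it gives a reaction energy of 16.6 kcal/mol in electronic energy between the minima at the two ends of the path at ωB97M-V/def2-TZVP//B3LYP-D3(BJ)/def2-SVP in the gas phase.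

Item by item now. On the height of the climb: the blind forecast of 44.0 kcal/mol for the barrier in electronic energy above the minimum at the reactant end of the path at ωB97M-V/def2-TZVP//B3LYP-D3(BJ)/def2-SVP in the gas phase came out 11.6 kcal/mol too low. On where the saddle point lies along the way: the blind forecast that the transition state would be late does not hold: this is a central transition state. On the bond being made: the blind forecast of 1.80 Å for C6-C3 at the transition state came out 0.06 Å too short, which counts as a hit. On the bond being given up: the forecast of 2.05 Å for C6-C8 came out 0.19 Å too long.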